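The reactant `C=[C:7]1O[C:5](C)=[C:3](O)[C:8]1=[O:2]` is a five-membered ring made of one oxygen and four carbons. C7 carries an exocyclic methylene group and is bonded to the ring oxygen on one side and to C8 on the other. C8 is the carbonyl carbon, with O2 as its oxygen. C3 bears a hydroxyl group and is drawn with a double bond to C5. C5 bears a methyl group and is bonded to the ring oxygen.

Two channels are on hand for this reactant, and the bonds that change are the same in both. C5-C7 forms and C8-C7 breaks. C3-C5 drops to a single bond, and C3-C8 rises to a double bond. In the product a three-membered ring consists of C5, C7 and the ring oxygen, with the methylene group on C7 and the methyl group on C5. C8 is drawn doubly bonded both to C3 and to O2. The four reacting carbons C5, C7, C8 and C3 form a ring of four atoms at the transition state. Channel 2 is written `C=[C:7]1O[C:5](C)=[C:3](O)[C:8]1=[O:2]>>C=[C:7]1O[C:5]1(C)[C:3](O)=[C:8]=[O:2]`. Channel 1 gives the product `C=[C:7]1O[C@:5]1(C)[C:3](O)=[C:8]=[O:2]`. The drawn difference between the two lies at C5, which has four different neighbours in the product: channel 1 names a configuration at this carbon, whereas channel 2 leaves it open. The two channels are nonetheless one and the same reaction, which gives both enantiomers of the product, and any gap between their numbers comes only from the shapes of the structures computed, not from the hand or stereo mark drawn.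

From the structures alone the forecaster reasoned that the reactant has no stereocentre and that the new bond could be made from either of two mirror-related sides. The forecaster inferred that the two transition states would be mirror images of one another, and that the two products would be mirror images as well. Mirror-image structures should have the same electronic energy, so the forecaster expected that no second stereocentre and no outside influence would separate them. Any remaining difference was thought to come only from small differences in the optimised geometries.

How high each saddle point stands calls for a convention: the level is B3LYP-D3/TZVP in the gas phase and the energies are given in electronic energy, unless something else is named; a barrier is counted from the reactant as the data set optimised it on its own. The energies are the RGD1 data set's own, at B3LYP-D3/TZVP; the set assigned each saddle point to its reaction with a trained classifier and reports no path followed from any of them at a DFT level; bond orders and charges are ours, at B3LYP-D3(BJ)/def2-SVP on the data set's geometries. How far the bonds have changed at the saddle point calls for a second one: by bond order is meant the Wiberg bond order in the IAO basis, at B3LYP-D3(BJ)/def2-SVP on the data set's geometries. On the position of the saddle points the calculation gives that the transition state is late in both channels. Set side by side, the two channels are about the same in the mean share of their change in bond order that the two forming and breaking bonds have made, the share of its change in bond order that C5-C7 has made, the share of its change in bond order that C8-C7 has made and the synchronicity, all at the transition state. For the product of channel 2 the calculation gives a reaction energy on channel 2 of 53.0 kcal/mol in electronic energy at B3LYP-D3/TZVP in the gas phase (between the molecules of the two sides, each as the data set optimised it on its own). For the product of channel 1 the calculation gives a reaction energy on channel 1 of 53.0 kcal/mol in electronic energy at B3LYP-D3/TZVP in the gas phase (between the molecules of the two sides, each as the data set optimised it on its own). Held against each other, the reaction energy in electronic energy at B3LYP-D3/TZVP in the gas phase (between the molecules of the two sides, each as the data set optimised it on its own) on channel 1, 53.0 kcal/mol, and that on channel 2, 53.0 kcal/mol, are about the same.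

The barriers come next. According to the calculation, the barrier in electronic energy at B3LYP-D3/TZVP in the gas phase (above the reactant as the data set optimised it on its own) of channel 2 lies 1.2 kcal/mol below that of channel 1. By these barriers, channel 2 has a lower computed saddle point than channel 1, of the channels that the data set holds from this reactant, but both are the same reaction, so this is not a choice between products. On the two barriers side by side: the blind forecast that the two barriers would come out about the same does not hold for the structures computed: the barrier in electronic energy at B3LYP-D3/TZVP in the gas phase (above the reactant as the data set optimised it on its own) on channel 1, 86.1 kcal/mol, is higher than that on channel 2, 84.9 kcal/mol. Mirror images do have equal energies, so the gap shows only that the two computed saddle points differ in shape and are not exact mirror images. On the size of the gap: the blind forecast of 0.0 kcal/mol for the gap between the two barriers in electronic energy at B3LYP-D3/TZVP in the gas phase (above the reactant as the data set optimised it on its own) came out 1.2 kcal/mol too small.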